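`C1CC1[N+:7](=[CH2:3])[O-:4].C[C:8]([N+](=O)[O-])=[CH2:9]`

Five atoms carry all the change: C3, N7 and O4 from `C=[N+]([O-])C1CC1`, C8 and C9 from `C=C(C)[N+](=O)[O-]`. At the saddle point these reacting atoms form a ring of five, and the approach is endo. Labelled, the whole step is `C1CC1[N+:7](=[CH2:3])[O-:4].C[C:8]([N+](=O)[O-])=[CH2:9]>>C[C@:8]1([N+](=O)[O-])[CH2:3][N:7](C2CC2)[O:4][CH2:9]1`.

Reading the drawing. In `C1CC1[N+:7](=[CH2:3])[O-:4]`, N7 carries the cyclopropyl group, a formal positive charge, a double bond to the methylene C3 and a single bond to the negatively charged O4. In `C[C:8]([N+](=O)[O-])=[CH2:9]`, C8 holds the methyl and the nitro group, and C9 is the methylene end. C3-C8 forms and O4-C9 forms, two new bonds in the same step. C3-N7 drops to a single bond, and C8-C9 drops to a single bond. The formal charges on N7 and O4 are gone in `C[C@@:8]1([N+](=O)[O-])[CH2:9][O:4][N:7](C2CC2)[CH2:3]1`, and C8 ends up as a stereocentre bearing four different groups.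

Structures of the saddle point and of the minima on both sides were optimised at B3LYP-D3(BJ)/def2-SVP in the gas phase; the other levels are single points on those structures.

Questions to myself: how high is the barrier, what does ring closure give back, and how much does each number depend on the level named with it?

Convention for these notes: unless something else is named, an energy here is an electronic energy at B3LYP-D3(BJ)/def2-SVP in the gas phase, and a barrier is counted from the separated molecules.

At the geometry's own level the calculation finds a barrier in electronic energy above the separated molecules at B3LYP-D3(BJ)/def2-SVP in the gas phase that comes to 3.0 kcal/mol. For the ring closure it has a reaction energy of -30.1 kcal/mol in electronic energy between the separate, relaxed molecules of the two sides at B3LYP-D3(BJ)/def2-SVP in the gas phase.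

Same functional name, other basis sets. With the Pople-type set, set against B3LYP-D3(BJ)/def2-SVP, B3LYP-D3(BJ)/6-31G(d)//B3LYP-D3(BJ)/def2-SVP moves the barrier, counted from the separated molecules, by 0.0 kcal/mol, which counts as about the same, both in electronic energy in the gas phase. With the triple-zeta set, set against B3LYP-D3(BJ)/def2-SVP, B3LYP-D3(BJ)/def2-TZVP//B3LYP-D3(BJ)/def2-SVP raises the barrier, counted from the separated molecules, by 5.4 kcal/mol, both in electronic energy in the gas phase. Here the closure comes with a reaction energy of -23.5 kcal/mol in electronic energy between the separate, relaxed molecules of the two sides at B3LYP-D3(BJ)/def2-TZVP//B3LYP-D3(BJ)/def2-SVP in the gas phase.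

Now the remaining three levels, one after another. Set against B3LYP-D3(BJ)/def2-SVP, PBE0-D3(BJ)/def2-TZVP//B3LYP-D3(BJ)/def2-SVP raises the barrier, counted from the separated molecules, by 3.0 kcal/mol, both in electronic energy in the gas phase. Set against B3LYP-D3(BJ)/def2-SVP, M06-2X/def2-TZVP//B3LYP-D3(BJ)/def2-SVP raises the barrier, counted from the separated molecules, by 5.1 kcal/mol, both in electronic energy in the gas phase. Set against B3LYP-D3(BJ)/def2-SVP, ωB97X-D/def2-TZVP//B3LYP-D3(BJ)/def2-SVP raises the barrier, counted from the separated molecules, by 7.1 kcal/mol, both in electronic energy in the gas phase.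

All six barriers side by side, for looking up: keeping the structures of the saddle point and of the minima on both sides as B3LYP-D3(BJ)/def2-SVP gave them, the barrier in electronic energy above the separated molecules in the gas phase is 3.0 kcal/mol at B3LYP-D3(BJ)/def2-SVP, 3.0 kcal/mol at B3LYP-D3(BJ)/6-31G(d), 8.5 kcal/mol at B3LYP-D3(BJ)/def2-TZVP, 8.1 kcal/mol at M06-2X/def2-TZVP, 6.0 kcal/mol at PBE0-D3(BJ)/def2-TZVP and 10.1 kcal/mol at ωB97X-D/def2-TZVP. Outside that comparison, ωB97M-V/def2-TZVP, which benchmarks usually find more accurate, gives this step a barrier of 7.9 kcal/mol and a reaction energy of -34.6 kcal/mol on the same geometries.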